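The step is drawn as `C1COC(C[C:2]#[CH:9])O1.C[BH:5]C>>C[B:5](C)[C:2](CC1OCCO1)=[CH2:9]`. On the alkyne, C9 is the terminal carbon and carries one hydrogen, while C2 carries a methylene group. That methylene group leads to a five-membered ring with two oxygen atoms. At the other end, B5 carries two methyl groups and H5. The step drawn here, read from left to right, is a hydroboration of an alkyne by a free monomeric borane, boron and hydrogen adding to one side over four centres. Partner A is `[CH:9]#[C:2]CC1OCCO1`, which bears C2 and C9, and partner B is `C[BH:5]C`, which bears B5 and H5. Two bonds have to form, C2-B5 and C9-H5, and one has to break, B5-H5, while the triple bond C2-C9 ends as a double bond.

As a convention for all that follows, bond orders are Wiberg bond orders in the IAO basis and charges are IAO charges, at B3LYP-D3(BJ)/def2-SVP. Does one new bond run ahead of the other? Where between reactant and product does the saddle point lie? Which partner gives up charge, and what does it cost to bend each partner into shape?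

The optimised saddle-point structure has C2-B5 at 1.79 Å and C9-H5 at 1.84 Å and B5-H5 at 1.25 Å at the transition state. At the product end, the two new bonds appear as C2-B5 measuring 1.57 Å at the product end of the path and C9-H5 measuring 1.09 Å. In terms of progress, C2-B5 stands at 48% of its change in bond order at the transition state, while C9-H5 stands at 13% of its change in bond order. For the bond being broken, B5-H5 stands at 21% of its change in bond order. Along the path C2-B5 changes before C9-H5. The three forming and breaking bonds have made 27% of their change in bond order on average at the transition state, and the saddle point is early. The path has a single stage.

Which way does charge move? Partner A has given up 0.24 e of charge at the transition state, and partner B has taken up 0.24 e of charge at the transition state. Boron itself, B5, has a charge of 0.20 e on B5 at the reactant end of the path and a charge of 0.03 e on B5 at the transition state.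

Turning to energies, what follows is electronic energy at ωB97M-V/def2-TZVP on geometries from B3LYP-D3(BJ)/def2-SVP in the gas phase, with each barrier counted from the complex of the two partners, wherever nothing else is named. What does the bending cost? The electronic distortion energy of partner B at B3LYP-D3(BJ)/def2-SVP in the gas phase, 19.1 kcal/mol, is larger than that of partner A, 6.9 kcal/mol. Opposite these costs stands an electronic interaction energy of -25.2 kcal/mol between the two distorted partners at the transition state at B3LYP-D3(BJ)/def2-SVP in the gas phase. How high is the step? The calculation arrives at a barrier of 5.8 kcal/mol in electronic energy above the complex of the two partners at ωB97M-V/def2-TZVP//B3LYP-D3(BJ)/def2-SVP in the gas phase. And where does the step end? It closes with a reaction energy of -44.3 kcal/mol in electronic energy between the minima at the two ends of the path at ωB97M-V/def2-TZVP//B3LYP-D3(BJ)/def2-SVP in the gas phase.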